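Question: which bonds change in the step `O=[S@:9]1[CH2:7][C:4](F)=[CH:2][CH2:1][O:3]1>>O=[S:9]=[O:3].F[C:4](=[CH2:7])[CH:2]=[CH2:1]`, and how high is its barrier?

Answer: S9 carries a doubly bonded oxygen outside the ring and has two neighbours inside it, the methylene carbon C7 and the ring oxygen O3. Next to C7 stands C4, which bears the fluorine and is doubly bonded to C2. C2 bears one hydrogen and is joined to the methylene carbon C1, and C1 is joined to O3. That closes a six-membered ring of sulfur, oxygen and four carbons. The one carbon-carbon double bond of the ring lies between C4 and C2, with a methylene group on either side of it. Each of those methylene groups holds the ring's link to the sulfur unit: C7 by its bond to sulfur, C1 by its bond to oxygen.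

The products name what has to happen. One product is sulfur dioxide, and it holds S9, O3 and the oxygen from outside the ring. The other is an open chain of the four carbons C7, C4, C2 and C1, with the fluorine still on C4. The ring therefore has to open at two places, on opposite sides of the double bond. C7-S9 breaks, and C1-O3 breaks. O3 stays on S9, and O3-S9 rises to a double bond. In the chain, C7-C4 rises to a double bond and C2-C1 rises to a double bond, while C4-C2 drops to a single bond. No new link between separate atoms appears in this step: two bonds break, and the other four change their order. The carbon-fluorine bond and the bond from sulfur to the oxygen outside the ring are drawn unchanged on both sides. The saddle point of this step has the reacting atoms in a ring of six atoms, and its shape is exo.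

Each number in a solvent rests on single points at the gas-phase geometries, in electronic energy at B3LYP-D3(BJ)/def2-SVP, and is set against the gas phase; the barrier is counted from the minimum at the reactant end of the path; up to 0.5 kcal/mol counts as about the same. The calculation gives a barrier of 19.4 kcal/mol in the gas phase. In acetonitrile the barrier moves up 0.3 (conductor-like model) and up 0.5 (SMD), in toluene up 0.2 and up 0.4, in kcal/mol: all four lie within 0.5 and count as about the same as in the gas phase. By charge is meant the IAO charge. The labelled atoms are, as drawn, the ring atoms S9, C7, C4, C2, C1 and O3, and at them C7-S9 and C1-O3 break, C7-C4, C2-C1 and O3-S9 rise to double bonds, and C4-C2 drops to a single bond. Signs aside, the labelled atoms bear 0.21 e more charge at the transition state than at the reactant end of the path. Of every 100 of the 2,962 steps computed alike whose labelled atoms bear over 0.10 e more charge, signs aside, at the transition state, acetonitrile in the conductor-like model lowers the barrier in 71, leaves it about the same in 20 and raises it in 9: this step is one of the 20 with about the same barrier; in SMD acetonitrile leaves this step's barrier about the same.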